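`C[C:5]1=[N+:4]([O-:9])CCC1.C[C:1]([N+](=O)[O-])=[CH2:2]>>C[C@:5]12CCC[N:4]1[O:9][C@:1](C)([N+](=O)[O-])[CH2:2]2`

`C[C:5]1=[N+:4]([O-:9])CCC1.C[C:1](C=O)=[CH2:2]>>C[C@:5]12CCC[N:4]1[O:9][C@:1](C)(C=O)[CH2:2]2`

The pair shown is made of two reactions of a single class: each time, from left to right as drawn, a 1,3-dipolar cycloaddition of a nitrone to an alkene.

The nitro member and the formyl member differ in one group, the group on C1: a nitro group in the nitro member, a formyl group in the formyl member. The left-hand side of each reaction holds two molecules. One is the same nitrone in both members, a five-membered ring in which C5 is double-bonded to N4, with O9 on N4, N4 formally positive and O9 formally negative. The other is an alkene with a methylene end, C2, double-bonded to C1, and C1 carries a methyl group and the changed group. The right-hand side of each reaction is one molecule with two rings that share the atoms C5 and N4. Two new bonds stand there: C5-C2 forms and O9-C1 forms. C5-N4 drops to a single bond, and C2-C1 drops to a single bond. N4 and O9 carry no formal charge on the right-hand side. The new five-membered ring runs through C5, N4, O9, C1 and C2. The changed group sits on C1 on both sides, directly on an atom whose bonds change: an alkene carbon on the left-hand side, a ring carbon bonded to O9 and C2 on the right-hand side. The nitro group is joined to C1 through its nitrogen, the formyl group through its carbon.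

The level B3LYP-D3(BJ)/def2-SVP and electronic energy are common to the four reaction energies; either member's reaction energy is a difference between the separate, relaxed molecules of the two sides: right-hand side less left-hand side; which member has the lower, that is the more negative, reaction energy is said only for differences above 1.0 kcal/mol; the same structures, those optimised in the gas phase, are used in both media.

For the reaction energy in the gas phase the calculation returns -29.7 kcal/mol for the nitro member and -20.1 kcal/mol for the formyl member; the two differ by 9.6 kcal/mol, with the nitro member the lower.

Taken in a conductor-like polarizable continuum model of toluene, the reaction energy is -27.5 kcal/mol in the nitro member's case and -17.7 kcal/mol in the formyl member's: the nitro member is lower in reaction energy by 9.8 kcal/mol.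

Run the formyl member's reaction forwards and the nitro member's backwards, on paper: the energy of that exchange is the formyl member's reaction energy less the nitro member's.

The shifts from the gas phase to the conductor-like model of toluene are +2.2 kcal/mol (the nitro member) and +2.4 kcal/mol (the formyl member); the difference reads +9.6 kcal/mol in the gas phase and +9.8 kcal/mol in the conductor-like model of toluene and so changes by 0.2 kcal/mol.

For this class the count runs over 542 pairs, which draw on 654 reactions: one reaction energy shifts by 2.2 kcal/mol and a pair's difference by 0.4 kcal/mol (median sizes); in eight pairs out of ten the difference changes by 0.8 kcal/mol at most; of 389 pairs with a lower member in the gas phase, that member is still the lower in the conductor-like model of toluene in 359, the other one in none, and the call is too close in 30; this pair was itself counted for the class.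

For one more pair from the class, the difference in the conductor-like model of toluene can be put equal to the one in the gas phase, a rule that is off by 0.8 kcal/mol or less eight times out of ten; the ranking is kept in 359 of 389 ranked pairs; one reaction energy alone shifts by 2.2 kcal/mol in the median, at least double the 0.4 kcal/mol of a difference; the accuracy of the continuum model is not what these counts test.

Carried over unchanged, this pair's difference would be off by 0.2 kcal/mol, within the 0.8 kcal/mol allowed; and the nitro member keeps the lower reaction energy from the gas phase to the conductor-like model of toluene.

How often such an estimate holds was counted on some computed cases of the class; for further cases it may hold less often.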